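`CC(C)(C)[C:3]([S:6][CH2:8][CH:1]=[CH2:9])=[CH2:7]>>CC(C)(C)[C:3](=[S:6])[CH2:7][CH2:9][CH:1]=[CH2:8]`

`c1coc([C:3]([S:6][CH2:8][CH:1]=[CH2:9])=[CH2:7])c1>>c1coc([C:3](=[S:6])[CH2:7][CH2:9][CH:1]=[CH2:8])c1`

The pair shown is made of two reactions of a single class: from left to right as drawn, a Claisen-type [3,3]-sigmatropic rearrangement of an allyl vinyl or allyl aryl ether, sulfide or amine each time.

The single change between the two structures is the group on C3: the tert-butyl member carries a tert-butyl group there, and the 2-furyl member carries a 2-furyl group, a five-membered ring attached through the ring carbon next to its oxygen. On the left-hand side of each reaction stands a sulfide. Its S6 joins C3, which is doubly bonded to the methylene carbon C7, to C8, the methylene carbon of an allyl chain whose C1 is doubly bonded to the terminal carbon C9. On the right-hand side stands a thioketone, with C3 doubly bonded to S6 and linked through C7 and C9 to C1, which is doubly bonded to the terminal carbon C8. In both reactions the right-hand side has a new C7-C9 bond, and the S6-C8 bond is lost. C3-S6 and C8-C1 each rise to a double bond; C7-C3 and C1-C9 each drop to a single bond. On both sides the changed group sits directly on C3, an atom whose bonds change. C3 is bonded to S6 and to C7, the atoms at which the lost bond and the new bond end.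

Lower means further towards the negative; at 1.0 kcal/mol or less apart, two reaction energies are too close to call; only the level changes; the reaction energies stay electronic and in the gas phase; structures are not part of the comparison: reactants and products are those optimised at B3LYP-D3(BJ)/def2-SVP for both levels; for both members the reaction energy is taken between the reactant and the product, each at its lowest located minimum, right-hand side less left-hand side.

The tert-butyl member's reaction energy at M06-2X/def2-TZVP amounts to -3.5 kcal/mol, the 2-furyl member's to -5.4 kcal/mol: a difference of 1.9 kcal/mol, and the 2-furyl member lies lower.

Taken at ωB97M-V/def2-TZVP, the reaction energy is -4.3 kcal/mol in the tert-butyl member's case and -5.7 kcal/mol in the 2-furyl member's: the 2-furyl member is lower in reaction energy by 1.4 kcal/mol.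

Subtracting the tert-butyl member's reaction energy from the 2-furyl member's gives the energy of a formal exchange: the 2-furyl member's reaction forwards, the tert-butyl member's backwards.

The step from M06-2X/def2-TZVP to ωB97M-V/def2-TZVP changes the reaction energy of the tert-butyl member by -0.8 kcal/mol and that of the 2-furyl member by -0.3 kcal/mol; that takes the difference from -1.9 kcal/mol to -1.4 kcal/mol: a change of 0.5 kcal/mol.

The count for this class covers 1,459 pairs built from 1,490 reactions: one reaction energy shifts by 2.6 kcal/mol and a pair's difference by 0.3 kcal/mol (median sizes); in eight pairs out of ten the difference changes by 0.5 kcal/mol at most; a lower member is named at M06-2X/def2-TZVP in 1,037 pairs; at ωB97M-V/def2-TZVP that member stays lower in 982, gives way in none, and the call is too close in 55; this pair was itself counted.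

For a pair of the class that was not counted, estimate the difference at ωB97M-V/def2-TZVP by the one at M06-2X/def2-TZVP; eight times out of ten the two lie within 0.5 kcal/mol; the ranking is kept in 982 of 1,037 ranked pairs; one reaction energy alone shifts by 2.6 kcal/mol in the median, at least double the 0.3 kcal/mol of a difference; the 0.5 kcal/mol reflects how the differences scatter, not how accurate either level is.

This pair: a change of 0.5 kcal/mol in the difference, within the 0.5 kcal/mol that covers eight pairs in ten; at M06-2X/def2-TZVP as at ωB97M-V/def2-TZVP, the lower reaction energy belongs to the 2-furyl member.

How often such an estimate holds was counted on some computed cases of the class; for further cases it may hold less often.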